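Take a look at the two partners on the board, `c1coc([CH2:7][OH:4])n1` and `C1C[C:6](=[O:3])C1`. What sits on the reacting atoms? C7 carries the hydroxyl group O4-H4 and the hydrogen H7, and you can see that it is joined to the oxazole carbon standing between the ring nitrogen and the ring oxygen. C6 is the carbonyl carbon of a four-membered ring, and O3 is its oxygen. Here is the whole step: `c1coc([CH2:7][OH:4])n1.C1C[C:6](=[O:3])C1>>c1coc([CH:7]=[O:4])n1.C1C[CH:6]([OH:3])C1`.

The step drawn here, read from left to right, is an uncatalysed transfer of two hydrogens from an alcohol to a carbonyl group.

Which bonds must change? H7 must go from C7 to C6, and H4 from O4 to O3. So H7-C6 and H4-O3 form, and H7-C7 and O4-H4 break. C7-O4 rises to a double bond, and C6-O3 drops to a single bond.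

What would you expect from these structures alone? The forecaster reasoned that no catalyst would polarize either partner. It reasoned that the carbon-to-carbon move of H7 should be the difficult motion. The forecaster thought the oxazole ring should help a little, and it thought the four-membered ketone should accept H7 readily. The forecaster guessed a figure for the barrier from these points. The forecaster judged that the move of H4 between the oxygens should be the easier motion, so O4-H4 should change before H7-C7. The forecaster reasoned that the step should be close to thermoneutral, so the transition state should be central. It expected both transfers to pass through one transition state, in a single stage.

Now to the calculation. The setting, unless another is named: electronic energy, B3LYP-D3(BJ)/def2-SVP, the gas phase, with a barrier measured from the complex of the two partners. Bond orders are Wiberg bond orders in the IAO basis.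

Watch the distances from H7 to C6 and from H4 to O3: once 6% of the stretch of the path in which the bonds change lies behind, the electronic energy at B3LYP-D3(BJ)/def2-SVP in the gas phase has come to 16.8 kcal/mol above the complex of the two partners; H7-C6 measures 1.86 Å (bond order 0.06), H4-O3 measures 1.58 Å (0.12), H7-C7 measures 1.11 Å (0.86), O4-H4 measures 0.98 Å (0.74).

Where does the transition state lie? The transition state comes at 42% of the stretch of the path in which the bonds change. The blind forecast that the transition state would be central holds: at the transition state the four forming and breaking bonds stand, on average, at 50% of their change in bond order; under 40% counts as early and over 60% as late, so it is central; the per cent of the stretch measures something else, the place on the way.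

How do the four bonds stand there? At the transition state, H7-C6, H4-O3, H7-C7 and O4-H4 are about equally far along. The sequence: the blind forecast that O4-H4 would change before H7-C7 along the path stays open: the calculation does not settle it.

How high is the climb to that saddle point? The calculation gives a barrier of 41.7 kcal/mol above the complex of the two partners, in electronic energy at ωB97M-V/def2-TZVP//B3LYP-D3(BJ)/def2-SVP in the gas phase. Beside it stands a barrier of 35.6 kcal/mol above the complex of the two partners, in electronic energy at B3LYP-D3(BJ)/def2-SVP in the gas phase. The blind forecast of 35.0 kcal/mol for the barrier in electronic energy above the complex of the two partners at B3LYP-D3(BJ)/def2-SVP in the gas phase came out 0.6 kcal/mol too low, which counts as a hit.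

Now turn to H7-C7 and O4-H4 on the descent: once 99% of the stretch of the path in which the bonds change lies behind, the electronic energy at B3LYP-D3(BJ)/def2-SVP in the gas phase has come to 17.8 kcal/mol above the complex of the two partners; H7-C6 measures 1.10 Å (bond order 0.87), H4-O3 measures 0.98 Å (0.79), H7-C7 measures 1.86 Å (0.06), O4-H4 measures 1.76 Å (0.08). The path goes on beyond the point at 99% of that stretch: the energy there is still 9.3 kcal/mol above the minimum at the product end of the path. The step has a reaction energy that comes to 8.5 kcal/mol between the minima at the two ends of the path, in electronic energy at B3LYP-D3(BJ)/def2-SVP in the gas phase. At this level and between these minima, the step is more uphill than the forecaster's guess of close to thermoneutral.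

And the profile as a whole? The blind forecast that the path would run in one stage holds: the path has a single stage.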